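`COC(=O)[C:4](S(C)(=O)=O)=[N+:8]=[N-:9].N#C[C:5]#[C:3]C#N`

Start with the drawing: what sits on the reacting atoms? C4 carries an ester group and a methylsulfonyl group and is joined to N8 by a double bond, with N9 at the end of the diazo chain. C5 and C3 share the triple bond, and each carries a cyano group. Here is the step as drawn: `COC(=O)[C:4](S(C)(=O)=O)=[N+:8]=[N-:9].N#C[C:5]#[C:3]C#N>>COC(=O)[C@@:4]1(S(C)(=O)=O)[N:8]=[N:9][C:3](C#N)=[C:5]1C#N`.

The step drawn here, read from left to right, is a 1,3-dipolar cycloaddition of a diazo compound to an alkyne. C4-C5 forms, and N9-C3 forms.

What barrier do the structures suggest? The forecaster reasoned that the ester and sulfonyl groups lower the filled orbital of the dipole and make C4 a poor nucleophile. It reasoned that the main interaction would run from that filled orbital into the empty orbital of the alkyne. That very low empty orbital should partly make up for the weak dipole. The forecaster judged that the linear alkyne would leave the approach open. From all this the forecaster expected a barrier above that of a simple diazoalkane with an activated alkyne. For the reaction energy, the forecaster reasoned that two new sigma bonds replace one alkyne pi bond and the carbon-nitrogen pi bond of the diazo group. It expected the step to run downhill.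

Now to the calculation. Barriers are counted from the separated molecules; unless something else is named they are given in electronic energy, in the gas phase, at ωB97M-V/def2-TZVP//B3LYP-D3(BJ)/def2-SVP. On that footing the step shows a barrier in electronic energy above the separated molecules at ωB97M-V/def2-TZVP//B3LYP-D3(BJ)/def2-SVP in the gas phase that comes to 18.3 kcal/mol. The blind forecast of 17.0 kcal/mol for the barrier in electronic energy above the separated molecules at ωB97M-V/def2-TZVP//B3LYP-D3(BJ)/def2-SVP in the gas phase came out 1.3 kcal/mol too low, which counts as a hit.

Does the barrier stay put when you leave bare electronic energy? The zero-point correction brings a barrier in electronic energy with zero-point energy above the separated molecules at ωB97M-V/def2-TZVP//B3LYP-D3(BJ)/def2-SVP in the gas phase that comes to 18.5 kcal/mol. Enthalpy comes next, with a barrier in enthalpy above the separated molecules at ωB97M-V/def2-TZVP//B3LYP-D3(BJ)/def2-SVP in the gas phase that comes to 18.2 kcal/mol. Then you reach a barrier in free energy (harmonic, 1 M) above the separated molecules at ωB97M-V/def2-TZVP//B3LYP-D3(BJ)/def2-SVP in the gas phase that comes to 27.6 kcal/mol.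

The treatment of low modes after Grimme gives each vibration an entropy between that of a harmonic oscillator and that of a free rotor, the softer the vibration the closer to the rotor, while zero-point energy and enthalpy stay harmonic. With it you get a barrier in free energy (low modes after Grimme, 1 M) above the separated molecules at ωB97M-V/def2-TZVP//B3LYP-D3(BJ)/def2-SVP in the gas phase that comes to 28.6 kcal/mol.

What if you keep the geometries and change the level? The barrier in electronic energy above the separated molecules in the gas phase, always with the saddle point and the minima on both sides as optimised at B3LYP-D3(BJ)/def2-SVP, comes to 13.8 kcal/mol at B3LYP-D3(BJ)/def2-SVP, 23.2 kcal/mol at B3LYP/6-31G(d), 13.1 kcal/mol at B3LYP-D3(BJ)/6-31G(d), 21.2 kcal/mol at ωB97X-D/def2-TZVP and 18.3 kcal/mol at ωB97M-V/def2-TZVP. Set against the geometry's own level, going from B3LYP-D3(BJ)/def2-SVP to B3LYP/6-31G(d)//B3LYP-D3(BJ)/def2-SVP, in electronic energy in the gas phase, raises the barrier, counted from the separated molecules, by 9.4 kcal/mol.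

And a solvent around the molecules? Going from the gas phase to the SMD (solvation model based on density) continuum model of acetonitrile at B3LYP-D3(BJ)/def2-SVP, in electronic energy, moves the barrier, counted from the separated molecules, by 0.2 kcal/mol, which counts as about the same. Going from the gas phase to the SMD (solvation model based on density) continuum model of toluene at B3LYP-D3(BJ)/def2-SVP, in electronic energy, moves the barrier, counted from the separated molecules, by 0.4 kcal/mol, which counts as about the same.

Where does the step lead? The path shows a reaction energy in electronic energy between the minima at the two ends of the path at ωB97M-V/def2-TZVP//B3LYP-D3(BJ)/def2-SVP in the gas phase that comes to -36.6 kcal/mol. The step has a reaction energy in electronic energy between the separate, relaxed molecules of the two sides at ωB97M-V/def2-TZVP//B3LYP-D3(BJ)/def2-SVP in the gas phase that comes to -43.8 kcal/mol. The blind forecast of -41.0 kcal/mol for the reaction energy in electronic energy between the separate, relaxed molecules of the two sides at ωB97M-V/def2-TZVP//B3LYP-D3(BJ)/def2-SVP in the gas phase came out 2.8 kcal/mol too high.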